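In this case the forecaster could see the drawn structures, the bonds that change, and that the boat transition state was the one asked about; it could see no number from the calculation. The step as drawn is `C/[CH:3]=[CH:4]/[CH2:8][O:1]/[CH:9]=[CH:5]/c1cccc(F)c1>>C[C@@H:3]([CH:4]=[CH2:8])[C@H:5](c1cccc(F)c1)[CH:9]=[O:1]`. The step drawn here, read from left to right, is a Claisen-type [3,3]-sigmatropic rearrangement of an allyl vinyl or allyl aryl ether, sulfide or amine.

The labels show what is joined to what. O1 links C9 and C8. C9 is double-bonded to C5, which carries a fluorophenyl ring. C8 is joined to C4, and C4 is double-bonded to C3, which carries a methyl group. Two bonds change outright: C5-C3 forms and O1-C8 breaks. In the drawn product C9-O1 rises to a double bond, C8-C4 rises to a double bond, C5-C9 drops to a single bond and C4-C3 drops to a single bond. The six atoms C5, C9, O1, C8, C4 and C3 make up the ring in which the bonds form and break. In a boat transition state these six atoms lie roughly as in the boat form of cyclohexane, not as in its chair form.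

For the barrier, the forecaster reasoned that the boat would cost free energy relative to the chair. It argued that C5 and C3 would be brought together on an eclipsed arrangement of the two allylic fragments. The aryl ring on C5 was expected to lower the barrier somewhat, and the methyl group on C3 was expected to retard bond formation slightly. The forecaster judged that these two effects would roughly cancel. For the geometry, the forecaster pictured O1-C8 as stretched only moderately at the saddle point. It pictured C5-C3 as still long at that point. The aryl ring should delocalise charge and spin at C5, and that should hold back bond formation a little further. The forecaster concluded that the transition state would be central on the path.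

Turning to the calculation, here the level is ωB97M-V/def2-TZVP//B3LYP-D3(BJ)/def2-SVP in the gas phase, energies are told in free energy (harmonic, 1 atm) and a barrier is measured from the reactant at its lowest located minimum, save where something else is named. The calculation gives a 33.5 kcal/mol barrier at ωB97M-V/def2-TZVP//B3LYP-D3(BJ)/def2-SVP in the gas phase, in free energy (harmonic, 1 atm), above the reactant at its lowest located minimum. The blind forecast of 33.0 kcal/mol for the barrier in free energy (harmonic, 1 atm) above the reactant at its lowest located minimum at ωB97M-V/def2-TZVP//B3LYP-D3(BJ)/def2-SVP in the gas phase came out 0.5 kcal/mol too low, which counts as a hit. Across the whole step the computed figure is a -12.6 kcal/mol reaction energy at ωB97M-V/def2-TZVP//B3LYP-D3(BJ)/def2-SVP in the gas phase, in free energy (harmonic, 1 atm), between the reactant and the product, each at its lowest located minimum.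

The geometry of the saddle point comes next. The path ends with a C5-C3 distance of 1.56 Å at the product end of the path, and the optimised saddle point has a C5-C3 distance of 2.52 Å at the transition state. The forecast of 2.25 Å for C5-C3 came out 0.27 Å too short. On the side of the ring that holds the oxygen, the path starts from an O1-C8 distance of 1.43 Å at the reactant end of the path, and the saddle point has an O1-C8 distance of 2.09 Å at the transition state. The forecast of 1.95 Å for O1-C8 came out 0.14 Å too short, which counts as a hit.

For the electronic description of this structure, charges are IAO charges and bond orders are Wiberg bond orders in the IAO basis, at B3LYP-D3(BJ)/def2-SVP. The two bonds that form and break show C5-C3 with a bond order of 0.23 at the transition state and O1-C8 with a bond order of 0.30. On the carbonyl side of the ring the saddle point has C9-O1 with a bond order of 1.49 and C5-C9 with a bond order of 1.40. On the vinyl side it has C8-C4 with a bond order of 1.47 and C4-C3 with a bond order of 1.48.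

The charges can be read atom by atom along the ring. The oxygen carries a charge of -0.31 e on O1 at the reactant end of the path and a charge of -0.43 e on O1 at the transition state. Its partner across the bond being cleaved has a charge of -0.04 e on C8 at the reactant end of the path and a charge of -0.14 e on C8 at the transition state. The methyl-bearing ring atom has a charge of -0.11 e on C3 at the reactant end of the path and a charge of -0.04 e on C3 at the transition state.

What remains is the position of the saddle point on the path. C5-C3 stands at 24% of its change in bond order, and O1-C8 stands at 68% of its change in bond order. At the transition state, C5-C3 is less advanced than O1-C8. On average the two forming and breaking bonds stand at 46% of their change in bond order at the transition state. Along the path the bonds change in one stage, and along the path C5-C3 lags behind O1-C8. The blind forecast that the transition state would be central holds: the saddle point is central.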